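`C[C:5](O[C:8](N)=[C:4](C)C)=[O:9]`

Question: which bonds change in this step, how far is its barrier corrected, and what margin does a further step of its class need? The ring of four atoms in which the bonds change at the saddle point is C8, C5, O9 and C4 of `C[C:5](O[C:8](N)=[C:4](C)C)=[O:9]>>C[C@:5]12O[C@@:8]1(N)[C:4](C)(C)[O:9]2`. What changes in this step is this: a carbon-carbon bond forms, a carbon-oxygen bond forms, a carbon-carbon double bond becomes a single bond and a carbon-oxygen double bond becomes a single bond; the class of this step holds steps that start from one molecule, taken from a public data set and computed anew, that share one pattern of such changes with it. In the steps of one class the same bonds change and the same ones share an atom; the members have at most 9 non-hydrogen atoms. The reactant is the acetate ester of an enol. C5 is the carbonyl carbon of the ester: it bears a methyl group, the double bond to O9 and the ester oxygen. That oxygen links C5 to C8. C8 carries the amino group and the double bond to C4, and C4 bears two methyl groups. C8-C5 forms between the two carbons flanking the ester oxygen, and C4-O9 forms between the carbonyl oxygen and the dimethyl end of the alkene. C8-C4 drops to a single bond, and C5-O9 drops to a single bond. The product has two rings fused along the new C8-C5 bond: a three-membered ring closed by the ester oxygen and a four-membered ring closed through O9 and C4. C5 now bears a methyl group and two oxygens, C8 an amino group and one oxygen, and C4 two methyl groups and O9. In this class one molecule passes through the saddle point; its barriers here are measured from the minimum at the reactant end of the path, at B3LYP-D3(BJ)/def2-SVP, gas phase, on that level's own geometries and harmonic frequencies. No vibration is ever at rest; what all of them keep at absolute zero is the zero-point energy, and its change enters the barrier. In electronic energy the barrier is 83.2 kcal/mol, with zero-point energy 80.3 kcal/mol: this step's correction comes to -2.9 kcal/mol. Over 107 counted steps of the class: a median correction of -1.6 kcal/mol, -2.5 kcal/mol to -1.0 kcal/mol for four in five; this step's correction lies under that range. For a further step of the class: its electronic barrier less 1.6 kcal/mol, margin 0.9 kcal/mol: enough in at least four of five counted steps. On this step the rule predicts 81.6 kcal/mol, the calculation finds 80.3 kcal/mol, 1.3 kcal/mol away, outside the margin.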